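`C[CH:9]=[O:2].O[C:4](O)=[O:1]`

Two bonds have to be made: C9-O1 forms and O2-C4 forms. No bond as drawn is broken outright. C9-O2 drops to a single bond, and C4-O1 drops to a single bond.

Which molecules bring these atoms? The aldehyde `C[CH:9]=[O:2]` carries C9 and O2, and `O[C:4](O)=[O:1]` carries C4 and O1. Each carbonyl oxygen goes to the carbonyl carbon of the other molecule, and the product is `C[CH:9]1[O:1][C:4](O)(O)[O:2]1`.

What shape does the saddle point have? The reacting atoms C9, O1, C4 and O2 form a ring of four atoms there. Its geometry, and the geometries of the minima on both sides, were optimised at B3LYP-D3(BJ)/def2-SVP in the gas phase; every other level named below is a single point on those structures.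

How is the energy counted? For the convention, what follows is electronic energy at B3LYP-D3(BJ)/def2-SVP in the gas phase wherever nothing else is named, with each barrier counted from the separated molecules.

How much does the barrier move when the level changes, and in which direction? The levels are taken one after another, beginning with the one whose name stands closest to that of the geometry's own level.

According to the calculation, going from B3LYP-D3(BJ)/def2-SVP to B3LYP/def2-SVP//B3LYP-D3(BJ)/def2-SVP, in electronic energy in the gas phase, raises the barrier, counted from the separated molecules, by 3.5 kcal/mol.

What does the next level do? Here the calculation finds that going from B3LYP-D3(BJ)/def2-SVP to M06-2X/def2-TZVP//B3LYP-D3(BJ)/def2-SVP, in electronic energy in the gas phase, raises the barrier, counted from the separated molecules, by 1.1 kcal/mol.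

And the remaining level? In the calculation, going from B3LYP-D3(BJ)/def2-SVP to ωB97M-V/def2-TZVP//B3LYP-D3(BJ)/def2-SVP, in electronic energy in the gas phase, moves the barrier, counted from the separated molecules, by 0.1 kcal/mol, which counts as about the same.

How high, then, is the barrier itself at each of these levels? The calculation gives a 39.9 kcal/mol barrier in electronic energy above the separated molecules at B3LYP-D3(BJ)/def2-SVP in the gas phase.

Next in the same order, the calculation gives a 43.4 kcal/mol barrier in electronic energy above the separated molecules at B3LYP/def2-SVP//B3LYP-D3(BJ)/def2-SVP in the gas phase.

For the third level the calculation gives a 41.0 kcal/mol barrier in electronic energy above the separated molecules at M06-2X/def2-TZVP//B3LYP-D3(BJ)/def2-SVP in the gas phase.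

For the fourth level the calculation gives a 39.9 kcal/mol barrier in electronic energy above the separated molecules at ωB97M-V/def2-TZVP//B3LYP-D3(BJ)/def2-SVP in the gas phase.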